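In `CC(C)Cc1cn[c:9]([O:3]/[CH:5]=[N:2]/C)nc1`, C9 is a ring carbon with a ring nitrogen on either side, and it carries O3. O3 is joined to C5, a carbon with one hydrogen, and C5 is double-bonded to N2, which bears the methyl group. The isobutyl group is attached to the ring carbon across the ring from C9.

What becomes of this chain on C9? The other side of the step is `CC(C)Cc1cn[c:9]([N:2](C)[CH:5]=[O:3])nc1`. Here C9 carries N2, N2 bears the methyl group and C5, and C5 is double-bonded to O3. Both sides hold the same atoms, and the ring keeps its connections. C9-N2 forms and C9-O3 breaks. O3-C5 rises to a double bond and C5-N2 drops to a single bond.

As drawn, from left to right, this step is a Chapman rearrangement.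

The saddle point and the minima on both sides were optimised at B3LYP-D3(BJ)/def2-SVP, and every other level here is a single point on those structures. Three questions are open. How high is the barrier at the level of the optimisation? How large is the reaction energy? How far do the numbers differ at PBE0-D3(BJ)/def2-TZVP and at ωB97M-V/def2-TZVP?

Unless the sentence names something else, read every energy as electronic energy at B3LYP-D3(BJ)/def2-SVP in the gas phase and every barrier as measured from the reactant at its lowest located minimum. For the passage from reactant to saddle point, the calculation gives a 35.3 kcal/mol barrier at B3LYP-D3(BJ)/def2-SVP in the gas phase, in electronic energy, above the reactant at its lowest located minimum. The step as a whole comes out with a reaction energy of -27.9 kcal/mol at B3LYP-D3(BJ)/def2-SVP in the gas phase, in electronic energy, between the reactant and the product, each at its lowest located minimum.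

What does PBE0-D3(BJ)/def2-TZVP make of the step? Its single points yield a 34.0 kcal/mol barrier at PBE0-D3(BJ)/def2-TZVP//B3LYP-D3(BJ)/def2-SVP in the gas phase, in electronic energy, above the reactant at its lowest located minimum. For the step as a whole they yield a reaction energy of -25.8 kcal/mol at PBE0-D3(BJ)/def2-TZVP//B3LYP-D3(BJ)/def2-SVP in the gas phase, in electronic energy, between the reactant and the product, each at its lowest located minimum. How far does this barrier stand from the one at the level of the optimisation? Set against B3LYP-D3(BJ)/def2-SVP, PBE0-D3(BJ)/def2-TZVP//B3LYP-D3(BJ)/def2-SVP lowers the barrier, counted from the reactant at its lowest located minimum, by 1.3 kcal/mol; both barriers are in electronic energy in the gas phase.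

The same questions remain for ωB97M-V/def2-TZVP. Its single points yield a 36.8 kcal/mol barrier at ωB97M-V/def2-TZVP//B3LYP-D3(BJ)/def2-SVP in the gas phase, in electronic energy, above the reactant at its lowest located minimum. For the step as a whole they yield a reaction energy of -23.6 kcal/mol at ωB97M-V/def2-TZVP//B3LYP-D3(BJ)/def2-SVP in the gas phase, in electronic energy, between the reactant and the product, each at its lowest located minimum. And how far does this barrier stand from the one at the level of the optimisation? Set against B3LYP-D3(BJ)/def2-SVP, ωB97M-V/def2-TZVP//B3LYP-D3(BJ)/def2-SVP raises the barrier, counted from the reactant at its lowest located minimum, by 1.5 kcal/mol; both barriers are in electronic energy in the gas phase.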